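At the reactant end of the path there are two molecules to look at. One is the alkyne `Br[C:6]#[CH:1]`: C6 carries a bromine, C1 carries a hydrogen, and the two carbons share a triple bond. The other is the boron compound `C[B:5](C)[Cl:9]`: B5 carries two methyl groups and the chlorine Cl9. Written out, the step is `Br[C:6]#[CH:1].C[B:5](C)[Cl:9]>>C[B:5](C)/[C:6](Br)=[CH:1]\[Cl:9]`. The step drawn here, read from left to right, is a haloboration of an alkyne, boron and the halogen adding to one side over four centres.

Now read the two sides of the arrow atom by atom. On the right, B5 sits on C6 and has kept both methyl groups. Cl9 has left boron and sits on C1. The bromine stays on C6 and the hydrogen stays on C1, so each of the two alkyne carbons gains one new partner. Two bonds form, C6-B5 and C1-Cl9, and one breaks, B5-Cl9. C6-C1, a triple bond on the left, is drawn as a double bond on the right. That settles the bookkeeping. For anyone planning a synthesis it leaves the practical matters open: what the step costs, and how the bonds share the work.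

What follows is electronic energy at B3LYP-D3(BJ)/def2-SVP in the gas phase, with each barrier counted from the complex of the two partners, wherever nothing else is named. The bond orders are of Wiberg's kind, in the IAO basis.

The bond to watch on the climb is C6-B5, with B5-Cl9 beside it. 25% of the way along the stretch of the path in which the bonds change, the electronic energy at B3LYP-D3(BJ)/def2-SVP in the gas phase lies 20.2 kcal/mol above the complex of the two partners; C6-B5 measures 1.94 Å (bond order 0.36), C1-Cl9 measures 2.58 Å (0.08), B5-Cl9 measures 1.92 Å (0.85).

Where does the transition state lie? The transition state comes at 34% of the stretch of the path in which the bonds change. The climb up to that saddle point costs a barrier of 21.8 kcal/mol at B3LYP-D3(BJ)/def2-SVP in the gas phase, in electronic energy, above the complex of the two partners. Beside it stands a barrier of 23.7 kcal/mol at ωB97M-V/def2-TZVP//B3LYP-D3(BJ)/def2-SVP in the gas phase, in electronic energy, above the complex of the two partners.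

Which of the two new bonds has come further at that point? At the transition state, C6-B5 is further along than C1-Cl9. And how far have the bond changes come there on average? Judged by how far the bond changes have come at the transition state, 38% on average (under 40% early, over 60% late), the transition state is early; the per cent of the stretch says where it lies on the way, which is another measure.

Do the two bonds at chlorine, C1-Cl9 and B5-Cl9, change together or one after the other? Along the path C1-Cl9 and B5-Cl9 change together. Along the path the bonds change in one stage.

The bond to watch now is C1-Cl9, the one that puts the chlorine on carbon. 75% of the way along the stretch of the path in which the bonds change, the electronic energy at B3LYP-D3(BJ)/def2-SVP in the gas phase lies 2.8 kcal/mol below the complex of the two partners; C6-B5 measures 1.57 Å (bond order 0.92), C1-Cl9 measures 1.86 Å (0.93), B5-Cl9 measures 2.39 Å (0.26). The path goes on beyond the point at 75% of that stretch: the energy there is still 14.5 kcal/mol above the minimum at the product end of the path. For the step as drawn, the calculation gives a reaction energy of -17.3 kcal/mol at B3LYP-D3(BJ)/def2-SVP in the gas phase, in electronic energy, between the minima at the two ends of the path.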